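`O=[C:2]1[C@H:6]2[CH:5]=[CH:3][C@@H:7]([O:11]1)[CH:9]=[CH:4]2>>O=[C:2]=[O:11].[cH:6]1[cH:5][cH:3][cH:7][cH:9][cH:4]1`

`O=[C:2]1[C@@H:6]2[CH:5]=[CH:3][C@H:7]([O:11]1)[C:9](c1ccccn1)=[CH:4]2>>O=[C:2]=[O:11].c1ccc(-[c:9]2[cH:7][cH:3][cH:5][cH:6][cH:4]2)nc1`

Each of the two reactions drawn here, read from left to right, is a retro-Diels-Alder loss of carbon dioxide from the bicyclic adduct of a 2-pyrone and an alkyne.

The hydrogen member and the 2-pyridyl member share one skeleton: two bridgehead carbons, C6 and C7, joined by three bridges of two atoms each. One bridge is the lactone unit, in which the carbonyl carbon C2 is bonded to C6, the ring oxygen O11 is bonded to C7, and C2 and O11 are bonded to each other. The second bridge is the double bond C5-C3, with C5 on C6 and C3 on C7. The third is the double bond C4-C9, with C4 on C6 and C9 on C7. In each reaction C6-C2 and C7-O11 break, and no bond forms. O11-C2 rises to a double bond. C6-C5, C6-C4, C3-C7 and C7-C9 gain double-bond character. The one group that differs stands on C9: a hydrogen atom in the hydrogen member, and in the 2-pyridyl member a pyridine ring attached through the carbon next to its nitrogen. C9 is an end of neither breaking bond. It is bonded directly to C7, an end of C7-O11, and to C4, itself bonded to C6, an end of C6-C2. The products are carbon dioxide, made up of C2, O11 and the carbonyl oxygen, and a benzene ring made up of C3, C4, C5, C6, C7 and C9: benzene itself in the hydrogen member, and in the 2-pyridyl member a benzene ring that keeps the pyridine ring on C9.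

The two barriers have the same kind of zero: the reactant at its lowest located minimum; the level and the medium stay the same throughout: B3LYP-D3(BJ)/def2-SVP, in the gas phase; one set of geometries, from B3LYP-D3(BJ)/def2-SVP, serves both kinds of energy, and the harmonic frequencies come from there too; no lower barrier is named where the two lie within 1.0 kcal/mol; 298.15 K and 1 atm, ideal gas, are the conditions of the free energies.

In electronic energy the barrier is 13.9 kcal/mol for the hydrogen member and 16.1 kcal/mol for the 2-pyridyl member: the two lie 2.2 kcal/mol apart, and the hydrogen member has the lower barrier.

The hydrogen member comes to a barrier of 12.1 kcal/mol in free energy, the 2-pyridyl member to one of 14.2 kcal/mol: the hydrogen member has the lower barrier, by 2.1 kcal/mol.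

Between electronic energy and free energy the two barriers move by -1.8 kcal/mol (the hydrogen member) and -1.9 kcal/mol (the 2-pyridyl member); with its sign, as the 2-pyridyl member's barrier less the hydrogen member's, the gap reads +2.2 kcal/mol and then +2.1 kcal/mol: a move of 0.1 kcal/mol.

Taking the counted pairs of the class together, 329 pairs of 247 reactions, the same change of the kind of energy moves a barrier by 1.9 kcal/mol in the median and a pair's gap by 0.2 kcal/mol, sizes without sign; eight of ten gaps move by 0.4 kcal/mol or less; taken over the 129 pairs whose gap is called in electronic energy: the same order in free energy in 103, the other order in none, too close to call in 26; this pair is one of those counted.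

Should a further pair of this class come up, the estimate of the gap in free energy is the gap in electronic energy, to within 0.4 kcal/mol in eight cases of ten; a single barrier is another matter: its median move, 1.9 kcal/mol, is at least twice the gap's, 0.2 kcal/mol; these numbers are on the change of the kind of energy alone, not on how true the harmonic treatment is.

With 0.1 kcal/mol, the move of this pair's gap lies within the allowance of 0.4 kcal/mol; the order of the two holds, with the hydrogen member the lower in electronic energy as in free energy.

How often such an estimate holds was counted on some computed cases of the class; for further cases it may hold less often.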